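Before anything is said of bonds, what has to be known is where the frontier orbitals of the two molecules lie. Partner A is `CO[c:2]1[cH:6][cH:7]o[cH:5]1`, which bears C2, C5, C6 and C7, and partner B is `C/[CH:9]=[CH:1]\C(=O)CC`, which bears C1 and C9. The calculation places the HOMO of partner A at -5.8 eV at B3LYP-D3(BJ)/def2-SVP and the LUMO of partner A at 0.3 eV at B3LYP-D3(BJ)/def2-SVP. Partner B has the HOMO of partner B at -6.7 eV at B3LYP-D3(BJ)/def2-SVP and the LUMO of partner B at -1.5 eV at B3LYP-D3(BJ)/def2-SVP. Which pairing of a filled with an empty orbital has the narrower gap? The gap from the HOMO of partner B to the LUMO of partner A at B3LYP-D3(BJ)/def2-SVP, 6.9 eV, is larger than the gap from the HOMO of partner A to the LUMO of partner B at B3LYP-D3(BJ)/def2-SVP, 4.3 eV.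

Now the step as drawn: `CO[c:2]1[cH:6][cH:7]o[cH:5]1.CCC(=O)/[CH:1]=[CH:9]\C>>CCC(=O)[C@@H:1]1[C@H:7]2O[C@H:5]([C:2](OC)=[CH:6]2)[C@@H:9]1C`. The step drawn here, read from left to right, is a Diels-Alder reaction.

What must change? Two bonds form, C7-C1 and C5-C9. C6-C2 rises to a double bond, and C7-C6, C2-C5 and C1-C9 each drop to a single bond. The ring oxygen joins C5 and C7, and the methoxy group stands on C2, next to C5. The propanoyl group stands on C1, the methyl group on C9. Do the two new bonds grow at one pace, or does one run ahead? And does charge pass between the partners?

The optimised saddle point carries a single imaginary frequency of 379i cm-1. Its forming bonds stand at C7-C1 at 2.76 Å and C5-C9 at 1.89 Å at the transition state. For comparison, the calculation has C7-C1 at 1.58 Å at the product end of the path and C5-C9 at 1.57 Å.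

Lengths alone leave open how much of each bond exists. The bond orders are of Wiberg's kind, in the IAO basis and the charges are IAO charges, at B3LYP-D3(BJ)/def2-SVP. C7-C1 has covered 16% of the way to its product bond order at the transition state, while C5-C9 has covered 58% of the way to its product bond order. Along the path C7-C1 lags behind C5-C9. Does a minimum hide between the two bond formations? The path runs in two stages through a single transition state, with no minimum between them. Where on the path does this structure lie? The saddle point is early. Which way has charge moved? Partner A has given up 0.29 e of charge at the transition state.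

Energies come next, and their convention has to be stated: what follows is free energy (harmonic, 1 M) at M06-2X/def2-TZVP on geometries from B3LYP-D3(BJ)/def2-SVP in the gas phase, with each barrier counted from the separated molecules, wherever nothing else is named. What does it cost to bend each partner into shape? The electronic distortion energy of partner A at B3LYP-D3(BJ)/def2-SVP in the gas phase, 14.1 kcal/mol, is smaller than that of partner B, 18.3 kcal/mol. Against this cost stands an electronic interaction energy of -24.8 kcal/mol between the two distorted partners at the transition state at B3LYP-D3(BJ)/def2-SVP in the gas phase.

How high is the climb? In the calculation it comes to a barrier of 26.8 kcal/mol above the separated molecules, in free energy (harmonic, 1 M) at M06-2X/def2-TZVP//B3LYP-D3(BJ)/def2-SVP in the gas phase. And where does the step end? The computed path closes with a 1.1 kcal/mol reaction energy between the separate, relaxed molecules of the two sides, in free energy (harmonic, 1 M) at M06-2X/def2-TZVP//B3LYP-D3(BJ)/def2-SVP in the gas phase. For steps of this kind ωB97M-V/def2-TZVP puts the reaction energy about 3 kcal/mol lower than M06-2X/def2-TZVP does, which would make it about -2 kcal/mol in free energy for this step. Whether the step is uphill or downhill therefore depends on the level.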